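The groups around the reacting atoms can be read straight off the drawing of the reaction, `O=[C:3]([N:2]=[N+:1]=[N-:9])[C:4]1(c2ccccc2Cl)CC1>>[N:9]#[N:1].O=[C:3]=[N:2][C:4]1(c2ccccc2Cl)CC1`. As drawn, from left to right, this step is a Curtius rearrangement. On the left stands one neutral molecule, an acyl azide. C3 is a carbonyl carbon: it carries a doubly bonded oxygen, the azide chain through N2, and C4. The azide chain runs from N2 through N1 to N9, with a double bond between N2 and N1, a formal positive charge on N1 and a formal negative charge on N9. N2 carries nothing beyond C3 and N1. C4, next to the carbonyl carbon, bears no hydrogen: its four neighbours are C3, a carbon of the aryl ring and the two methylene carbons of a cyclopropane. That cyclopropane is a ring of three carbons, and the drawing shows it intact on both sides of the arrow. The aryl group is a phenyl ring with a chlorine atom in the ortho position, on the ring carbon adjacent to the one bonded to C4.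

On the right stand two molecules, dinitrogen `[N:9]#[N:1]` and the isocyanate `O=[C:3]=[N:2][C:4]1(c2ccccc2Cl)CC1`. N1 and N9 make up the dinitrogen. C3, its oxygen and N2 stay in the isocyanate, and C4 sits on N2 there, still bearing its aryl group and its cyclopropane methylene carbons.

Two bonds break and one forms. C4-C3 breaks, so the carbonyl carbon parts from the carbon that bears the ring and the aryl group. N2-N1 breaks, so the azide chain comes apart into N2, which stays on the carbonyl carbon, and the pair N1 and N9. C4-N2 forms, so the carbon that stood on C3 comes to stand on the nitrogen. Two further bonds change their order as drawn. C3-N2 rises to a double bond, which completes the chain of oxygen, carbon and nitrogen in the isocyanate. N1-N9 rises to a triple bond, the bond of dinitrogen. All five bond changes stand in the same step. The chlorine, the aryl ring and the methylene carbons of the cyclopropane carry none of these bonds.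

At B3LYP-D3(BJ)/def2-SVP in the gas phase: electronic energies, counted from the minimum at the reactant end of the path; a bond's progress is the share made of its change in Wiberg bond order between the path's two ends. 38.6 kcal/mol is the barrier, -44.5 kcal/mol the reaction energy. At the saddle point C4-N2 measures 2.17 Å (bond order 0.16), C4-C3 measures 1.59 Å (bond order 0.76) and N2-N1 measures 1.77 Å (bond order 0.51). The 165 steps of its class, computed alike, have a median of 35% for how far the three forming and breaking bonds have come at the saddle point, and eight of ten lie between 33% and 36%; here it is 34% on the mean: this step lies at the lower edge of that span, within a point of its end. Halved at the median of their reaction energies, -47.7 kcal/mol, these steps show a median of 35% at the saddle points of the more downhill half and of 35% in the other half: within a point of each other: in this class the two halves do not part; this step is of the less downhill half. The 87 classes computed alike, cut in three by their median reaction energies: in the most downhill third (-107.9 kcal/mol to -31.5 kcal/mol) the classes' saddle points lie at a median of 27%, in the middle third at 39%, in the third at the uphill end (-9.5 kcal/mol to +39.7 kcal/mol) at 51%; this step's class, at -47.7 kcal/mol, is of the first third; for related steps textbooks know this direction, the more downhill the earlier the saddle point, as the Hammond postulate. A next step of this step's class has 2 points to allow for around the class's median: eight of ten or more of its steps keep within that. With the geometries unchanged, a better level, ωB97M-V/def2-TZVP, gives this step a barrier of 31.0 kcal/mol and a reaction energy of -52.1 kcal/mol. At ωB97M-V/def2-TZVP the median reaction energy for this step's class would be about -56 kcal/mol in place of -47.7 kcal/mol.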